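Read the two reactants as drawn. In `C[C:7](=O)[NH:5][CH:3]=O` the nitrogen N5 links an acetyl carbon, C7, to a formyl carbon, C3, and C3 bears the hydrogen H3. The partner `C[C:7](=O)[N:5](C)[CH:3]=O` has the same skeleton. The one change is the group on N5: hydrogen in one member, methyl in the other.

What must happen is plain from the products, acetaldehyde and an isocyanate. C7-H3 forms. C3-H3 breaks. C7-N5 breaks. The reacting atoms close a ring of four atoms at the transition state. The varied group sits directly on one of these four atoms, yet its own bond to N5 stays as it is.

Which way should the methyl group push the barrier? The forecaster reasoned that a donating methyl group would tie the nitrogen more firmly to both carbonyl groups. That should make the acetyl-nitrogen bond harder to break. The forecaster argued that the methyl group, flanked by two carbonyl groups, would twist the reactant and loosen that tie already in the ground state. It reasoned that this pressure would be relieved as the acetyl group departs, and that the methyl group would stabilise the emerging isocyanate nitrogen. The forecaster expected the second set of effects to prevail and the methyl member to have the lower barrier. It expected only a small gap, since the group would be a spectator to the bond changes.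

For the energies, barriers are counted from the minimum at the reactant end of the path; unless something else is named they are given in electronic energy, in the gas phase, at ωB97M-V/def2-TZVP//B3LYP-D3(BJ)/def2-SVP. On the order of the two barriers, the blind forecast that the methyl member would have the lower barrier does not hold: the barrier in electronic energy above the minimum at the reactant end of the path at ωB97M-V/def2-TZVP//B3LYP-D3(BJ)/def2-SVP in the gas phase for the methyl member, 75.2 kcal/mol, is higher than that for the hydrogen member, 74.0 kcal/mol. As to its size: the blind forecast of 1.5 kcal/mol for the gap by which the methyl member would lie below the other, both barriers taken in electronic energy above the minimum at the reactant end of the path at ωB97M-V/def2-TZVP//B3LYP-D3(BJ)/def2-SVP in the gas phase, came out 2.7 kcal/mol too large. From one member to the other, the barrier in electronic energy above the minimum at the reactant end of the path at ωB97M-V/def2-TZVP//B3LYP-D3(BJ)/def2-SVP in the gas phase of the methyl member lies 1.2 kcal/mol above that of the hydrogen member.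

Now the saddle points, beginning with the bond at the substituted nitrogen. The optimised structures have C7-N5 measuring 1.95 Å at the transition state of the hydrogen member and N5-C7 measuring 1.92 Å at the transition state of the methyl member.

Where is the migrating hydrogen? For the bond it makes, C7-H3 at the transition state of the hydrogen member, 1.41 Å, is longer than that bond at the transition state of the methyl member, 1.37 Å. For the bond it leaves, C3-H3 at the transition state of the hydrogen member, 1.39 Å, is shorter than that bond at the transition state of the methyl member, 1.44 Å.

How far have the bonds come? Here bond orders are Wiberg bond orders in the IAO basis and charges are IAO charges, at B3LYP-D3(BJ)/def2-SVP. In the calculation at the transition state of the hydrogen member, C7-H3 is less advanced than C7-N5, and the transition state is central in both members.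

What charge sits on the ring atoms? On the nitrogen, the charge on N5 at the transition state of the hydrogen member, -0.51 e, is more negative than that at the transition state of the methyl member, -0.33 e. Beyond that, the two members are about the same in the charge on H3 and the charge on C3, all at the transition state.

Where does each step end? The computed end points show that the reaction energy in electronic energy between the minima at the two ends of the path at ωB97M-V/def2-TZVP//B3LYP-D3(BJ)/def2-SVP in the gas phase for the methyl member, 23.6 kcal/mol, is higher than that for the hydrogen member, 17.2 kcal/mol.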